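Here is the step, drawn with numbered atoms: `O=[S@:1]1[O:7][CH2:9][CH:5]=[CH:2][C@@H:6]1c1ccc(Br)cc1>>O=[S:1]=[O:7].Brc1ccc(/[CH:6]=[CH:2]\[CH:5]=[CH2:9])cc1`. On the left stands one six-membered ring made of S1, O7, C9, C5, C2 and C6. The sulfur S1 carries an extra oxygen outside the ring, and inside the ring it is bonded to O7 on one side and to C6 on the other. C6 bears one hydrogen and a para-bromophenyl group, the one aryl group in the molecule. O7 is bonded to the methylene carbon C9, which carries two hydrogens. C5 and C2 are the two alkene carbons, each with one hydrogen; C5 is bonded to C9 and C2 is bonded to C6.

As drawn, from left to right, this step is a retro-hetero-Diels-Alder loss of sulfur dioxide from a sultine to a diene.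

On the right of the scheme the ring is gone. Two bonds have to break, C6-S1 and C9-O7, and these are the two bonds that tie the sulfur unit to the carbon chain. S1, O7 and the extra oxygen leave as one small molecule, `O=[S:1]=[O:7]`. The four carbons C6, C2, C5 and C9 remain as an open chain with the aryl group still on C6: `[CH2:9]=[CH:5]/[CH:2]=[CH:6]\c1ccc(Br)cc1`. In that chain C6-C2 rises to a double bond, C5-C9 rises to a double bond, and C2-C5 drops to a single bond. O7-S1 rises to a double bond as well. In the calculation the reacting atoms form a ring of six atoms at the transition state, and its shape is endo.

Energies and bond orders come next. Barriers are counted from the minimum at the reactant end of the path; unless something else is named they are given in electronic energy, in the gas phase, at B3LYP-D3(BJ)/def2-SVP. Also, by bond order is meant the Wiberg bond order in the IAO basis, by charge the IAO charge. Along the path the bonds change in one stage.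

What state are C6-S1 and C9-O7 in at the middle of the stretch in which they change? 50% into the stretch of the path in which the bonds change, the electronic energy at B3LYP-D3(BJ)/def2-SVP in the gas phase stands at 22.3 kcal/mol above the minimum at the reactant end of the path; C6-S1 is 2.37 Å long (bond order 0.37), C9-O7 is 1.86 Å long (0.51).

Where does the transition state lie? The transition state comes at 53% of the stretch of the path in which the bonds change; judged by how far the bond changes have come, the transition state is central.

How high is it? The calculation gives a barrier of 22.6 kcal/mol in electronic energy above the minimum at the reactant end of the path at B3LYP-D3(BJ)/def2-SVP in the gas phase. Beside it stands a barrier of 28.7 kcal/mol in electronic energy above the minimum at the reactant end of the path at ωB97M-V/def2-TZVP//B3LYP-D3(BJ)/def2-SVP in the gas phase.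

On the product side of the transition state, look again at C6 and S1, and at C9 and O7. 97% into the stretch of the path in which the bonds change, the electronic energy at B3LYP-D3(BJ)/def2-SVP in the gas phase stands at 13.0 kcal/mol above the minimum at the reactant end of the path; C6-S1 is 2.73 Å long (bond order 0.08), C9-O7 is 2.58 Å long (0.05). At 97% of that stretch the path is not yet at its end: the energy there lies 3.6 kcal/mol above the minimum at the product end of the path. The step comes out with a reaction energy of 9.4 kcal/mol in electronic energy between the minima at the two ends of the path at B3LYP-D3(BJ)/def2-SVP in the gas phase.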